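Look at the step as drawn, left to right: `[CH3:5][OH:1].C/[CH:8]=[N:7]/C>>[CH2:5]=[O:1].C[CH2:8][NH:7]C`. Two bonds have to form, H5-C8 and H1-N7, and two have to break, H5-C5 and O1-H1. What happens to the other two? C5-O1 rises to a double bond, and C8-N7 drops to a single bond. Now follow the two hydrogens: H1 goes from oxygen to nitrogen, and H5 goes from carbon to carbon. C8 keeps its methyl group, and N7 keeps its own.

The step drawn here, read from left to right, is an uncatalysed transfer of two hydrogens from an alcohol to an imine.

What is open here? How high does the saddle point stand above the two separated molecules? What energy separates the two sides? And how do those two numbers differ from one level to another?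

The saddle point and the minima on both sides were optimised at B3LYP-D3(BJ)/def2-SVP, the geometry's own level. Every other level you meet today is a single point on those geometries. Unless something else is named, an energy here is an electronic energy at B3LYP-D3(BJ)/def2-SVP in the gas phase, and a barrier is counted from the separated molecules.

So where does the saddle point stand? The calculation places it at a 19.9 kcal/mol barrier in electronic energy above the separated molecules at B3LYP-D3(BJ)/def2-SVP in the gas phase. For the two sides of the equation, you get a 0.1 kcal/mol reaction energy in electronic energy between the separate, relaxed molecules of the two sides at B3LYP-D3(BJ)/def2-SVP in the gas phase.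

Take the basis set next. Keep the functional and change the basis set alone. What do you get for the saddle point there? You get a 25.2 kcal/mol barrier in electronic energy above the separated molecules at B3LYP-D3(BJ)/def2-TZVP//B3LYP-D3(BJ)/def2-SVP in the gas phase. Put beside the starting value, in electronic energy in the gas phase, the change from B3LYP-D3(BJ)/def2-SVP to B3LYP-D3(BJ)/def2-TZVP//B3LYP-D3(BJ)/def2-SVP raises the barrier, counted from the separated molecules, by 5.3 kcal/mol. The two sides come out with a 2.4 kcal/mol reaction energy in electronic energy between the separate, relaxed molecules of the two sides at B3LYP-D3(BJ)/def2-TZVP//B3LYP-D3(BJ)/def2-SVP in the gas phase.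

Now go back to the basis set of the geometry's own level and change the functional. The saddle point then stands at a 24.1 kcal/mol barrier in electronic energy above the separated molecules at ωB97X-D/def2-SVP//B3LYP-D3(BJ)/def2-SVP in the gas phase. Against the starting value, in electronic energy in the gas phase, the change from B3LYP-D3(BJ)/def2-SVP to ωB97X-D/def2-SVP//B3LYP-D3(BJ)/def2-SVP raises the barrier, counted from the separated molecules, by 4.2 kcal/mol. For the two sides, this single point gives a -1.0 kcal/mol reaction energy in electronic energy between the separate, relaxed molecules of the two sides at ωB97X-D/def2-SVP//B3LYP-D3(BJ)/def2-SVP in the gas phase.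

One level remains, and what does it say? With M06-2X/def2-TZVP, the saddle point stands at a 30.1 kcal/mol barrier in electronic energy above the separated molecules at M06-2X/def2-TZVP//B3LYP-D3(BJ)/def2-SVP in the gas phase. The two sides show a 2.9 kcal/mol reaction energy in electronic energy between the separate, relaxed molecules of the two sides at M06-2X/def2-TZVP//B3LYP-D3(BJ)/def2-SVP in the gas phase. Set against the starting value once more, in electronic energy in the gas phase, the change from B3LYP-D3(BJ)/def2-SVP to M06-2X/def2-TZVP//B3LYP-D3(BJ)/def2-SVP raises the barrier, counted from the separated molecules, by 10.2 kcal/mol.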